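`O=[S:2]1(=O)[CH2:9][CH:8]=[CH:1][CH:10]=[C:3](Cl)[CH2:7]1`

We have C9-S2 and C7-S2 to break, and no new bond to make between atoms that start apart, in `O=[S:2]1(=O)[CH2:9][CH:8]=[CH:1][CH:10]=[C:3](Cl)[CH2:7]1>>O=[S:2]=O.Cl[C:3](/[CH:10]=[CH:1]\[CH:8]=[CH2:9])=[CH2:7]`. As drawn, from left to right, this step is a cheletropic loss of sulfur dioxide from a 2,7-dihydrothiepine 1,1-dioxide to a hexa-1,3,5-triene whose middle double bond is cis along the chain.

Let us read the board slowly. On the left stands a seven-membered ring: S2 carries its two oxygens and is joined to the methylene carbons C9 and C7, and between those two run C8, C1, C10 and C3, with chlorine on C3. On the right the sulfur has left with both oxygens, and the six carbons stand as an open chain that keeps its chlorine on C3. Along that chain, C9-C8 rises to a double bond, C8-C1 drops to a single bond, C1-C10 rises to a double bond, C10-C3 drops to a single bond, and C3-C7 rises to a double bond.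

The saddle point and the minima on both sides were optimised at B3LYP-D3(BJ)/def2-SVP, and every other level is a single point on those geometries. What do we want to know? How high does the saddle point stand above the ring? What number does each level put on that height, and what number on the energy between the two sides?

What follows is electronic energy at B3LYP-D3(BJ)/def2-SVP in the gas phase wherever nothing else is named, with each barrier counted from the reactant at its lowest located minimum. We begin with a 19.6 kcal/mol barrier in electronic energy above the reactant at its lowest located minimum at B3LYP-D3(BJ)/def2-SVP in the gas phase. Taking up the single points, the calculation gives a 20.6 kcal/mol barrier in electronic energy above the reactant at its lowest located minimum at B3LYP/6-31G(d)//B3LYP-D3(BJ)/def2-SVP in the gas phase. The next single point carries a 24.6 kcal/mol barrier in electronic energy above the reactant at its lowest located minimum at B3LYP-D3(BJ)/def2-TZVP//B3LYP-D3(BJ)/def2-SVP in the gas phase. Turning to another name on our list, we write down a 31.5 kcal/mol barrier in electronic energy above the reactant at its lowest located minimum at M06-2X/6-31G(d)//B3LYP-D3(BJ)/def2-SVP in the gas phase. For the remaining single point we have a 35.0 kcal/mol barrier in electronic energy above the reactant at its lowest located minimum at ωB97X-D/def2-TZVP//B3LYP-D3(BJ)/def2-SVP in the gas phase.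

Now the other end of the path, with sulfur dioxide and the triene standing apart. Our column opens with a reaction energy in electronic energy between the separate, relaxed molecules of the two sides at B3LYP-D3(BJ)/def2-SVP in the gas phase that comes to 12.6 kcal/mol. Beneath it we write a reaction energy in electronic energy between the separate, relaxed molecules of the two sides at B3LYP/6-31G(d)//B3LYP-D3(BJ)/def2-SVP in the gas phase that comes to 7.3 kcal/mol. The next line holds a reaction energy in electronic energy between the separate, relaxed molecules of the two sides at B3LYP-D3(BJ)/def2-TZVP//B3LYP-D3(BJ)/def2-SVP in the gas phase that comes to 16.9 kcal/mol. Then we enter a reaction energy in electronic energy between the separate, relaxed molecules of the two sides at M06-2X/6-31G(d)//B3LYP-D3(BJ)/def2-SVP in the gas phase that comes to 21.1 kcal/mol. The column closes with a reaction energy in electronic energy between the separate, relaxed molecules of the two sides at ωB97X-D/def2-TZVP//B3LYP-D3(BJ)/def2-SVP in the gas phase that comes to 21.2 kcal/mol.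

With those entries on the board, we go back to the saddle point and set each level against the one that produced the geometries, taking them in the same sequence. Set against B3LYP-D3(BJ)/def2-SVP, B3LYP/6-31G(d)//B3LYP-D3(BJ)/def2-SVP moves the barrier, counted from the reactant at its lowest located minimum, by 1.0 kcal/mol, which counts as about the same, both in electronic energy in the gas phase. Next, set against B3LYP-D3(BJ)/def2-SVP, B3LYP-D3(BJ)/def2-TZVP//B3LYP-D3(BJ)/def2-SVP raises the barrier, counted from the reactant at its lowest located minimum, by 5.0 kcal/mol, both in electronic energy in the gas phase. Then, set against B3LYP-D3(BJ)/def2-SVP, M06-2X/6-31G(d)//B3LYP-D3(BJ)/def2-SVP raises the barrier, counted from the reactant at its lowest located minimum, by 11.9 kcal/mol, both in electronic energy in the gas phase. Finally, set against B3LYP-D3(BJ)/def2-SVP, ωB97X-D/def2-TZVP//B3LYP-D3(BJ)/def2-SVP raises the barrier, counted from the reactant at its lowest located minimum, by 15.4 kcal/mol, both in electronic energy in the gas phase.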